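In the reaction `c1coc(/[CH:6]=[CH:9]/[CH:4]=[CH2:8])c1.CNC(=O)[CH:3]=[CH2:1]>>CNC(=O)[C@@H:3]1[CH2:8][CH:4]=[CH:9][C@H:6](c2ccco2)[CH2:1]1`, a furan ring stands on C6, at one end of a chain of four carbons, and a methylcarbamoyl group stands on C3 of the second molecule. C8, the other end of that chain, is a methylene end, and so is C1, the partner of C3 in its double bond. C9 and C4 are the inner carbons of the chain. As drawn, from left to right, this step is a Diels-Alder reaction. Two bonds form, C8-C3 and C6-C1, and they close a ring of six carbons in the product, which keeps the furan ring on C6 and the methylcarbamoyl group on C3. In the same step C4-C9 rises to a double bond, while C8-C4, C9-C6 and C3-C1 each drop to a single bond.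

The geometries of this step come from B3LYP-D3(BJ)/def2-SVP: the saddle point and the minima on both sides were optimised there, and every other level is a single point on those geometries. At the saddle point the reacting atoms form a ring of six atoms, and the shape is endo and s-cis, the oxygen of the carbonyl group on C3 lying on the same side of its bond to C3 as the double bond C3-C1. How high is the barrier at the level of the geometries? How far does the number differ at the other three levels, and in which direction? What becomes of the reaction energy?

As the convention for this step, unless something else is named, barriers are counted from the separated molecules and given in electronic energy, in the gas phase, at B3LYP-D3(BJ)/def2-SVP. Two of the other levels keep the functional of the geometry's level and exchange its basis set. In electronic energy in the gas phase, the change from B3LYP-D3(BJ)/def2-SVP to B3LYP-D3(BJ)/6-31G(d)//B3LYP-D3(BJ)/def2-SVP moves the barrier, counted from the separated molecules, by 0.0 kcal/mol: the two values count as about the same. With the second basis set, in electronic energy in the gas phase, the change from B3LYP-D3(BJ)/def2-SVP to B3LYP-D3(BJ)/def2-TZVP//B3LYP-D3(BJ)/def2-SVP raises the barrier, counted from the separated molecules, by 4.2 kcal/mol. The third level has another functional and another basis set. For this level, in electronic energy in the gas phase, the change from B3LYP-D3(BJ)/def2-SVP to ωB97X-D/6-311+G(d,p)//B3LYP-D3(BJ)/def2-SVP raises the barrier, counted from the separated molecules, by 5.8 kcal/mol. Now the barriers themselves, in the same order of levels. Keeping the structures of the saddle point and of the minima on both sides as B3LYP-D3(BJ)/def2-SVP gave them, the barrier in electronic energy above the separated molecules in the gas phase is 13.4 kcal/mol at B3LYP-D3(BJ)/def2-SVP, 13.4 kcal/mol at B3LYP-D3(BJ)/6-31G(d), 17.6 kcal/mol at B3LYP-D3(BJ)/def2-TZVP and 19.2 kcal/mol at ωB97X-D/6-311+G(d,p).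

Now the reaction energies, taken in the same order. For the step from the two reactants to the ring product, the calculation gives a reaction energy of -38.0 kcal/mol between the separate, relaxed molecules of the two sides, in electronic energy at B3LYP-D3(BJ)/def2-SVP in the gas phase. Next comes a reaction energy of -37.9 kcal/mol between the separate, relaxed molecules of the two sides, in electronic energy at B3LYP-D3(BJ)/6-31G(d)//B3LYP-D3(BJ)/def2-SVP in the gas phase. Then comes a reaction energy of -30.8 kcal/mol between the separate, relaxed molecules of the two sides, in electronic energy at B3LYP-D3(BJ)/def2-TZVP//B3LYP-D3(BJ)/def2-SVP in the gas phase. The fourth value is a reaction energy of -43.0 kcal/mol between the separate, relaxed molecules of the two sides, in electronic energy at ωB97X-D/6-311+G(d,p)//B3LYP-D3(BJ)/def2-SVP in the gas phase.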